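`CC(C)(C)[C+]([CH:8]=[CH2:7])[CH:6]=[CH2:9]>>CC(C)(C)C1=[CH:6][CH2:9][CH2:7][CH+:8]1`

`c1coc([C+]([CH:8]=[CH2:7])[CH:6]=[CH2:9])c1>>c1coc(C2=[CH:6][CH2:9][CH2:7][CH+:8]2)c1`

Each of the two reactions drawn here, read from left to right, is a 4 pi electrocyclic ring closure of a pentadienyl cation.

The tert-butyl member and the 2-furyl member share the same reacting frame: a central carbon drawn with the positive charge and carrying two vinyl arms. One arm runs from C8 to C7, the other from C6 to C9. C8 and C6 are attached to the central carbon, and C7 and C9 are the methylene ends. In both reactions those two ends join, the same change at the same atoms: C7-C9 forms, C7-C8 drops to a single bond, and C6-C9 drops to a single bond. No bond breaks. The one thing changed is the group on the central carbon. In the tert-butyl member it is a tert-butyl group, joined through its quaternary carbon. In the 2-furyl member it is a five-membered ring holding one oxygen, joined through the ring carbon next to that oxygen. The central carbon is bonded to C6 and C8 and lies two bonds from C7 and from C9, so the group stands on neither end of the new bond. Each product is a cation built on a five-membered carbon ring. As drawn, C6 is double-bonded to the carbon that bears the group, and C8, on that carbon's other side, carries the positive charge.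

At 1.0 kcal/mol or less a gap counts as too close to call; the barriers are given in electronic energy, in the gas phase; the geometries come from B3LYP-D3(BJ)/def2-SVP for both levels; a barrier means, for both members, the height above the reactant at its lowest located minimum.

The tert-butyl member's barrier stands at 7.6 kcal/mol and the 2-furyl member's at 18.3 kcal/mol at M06-2X/def2-TZVP; the gap is 10.7 kcal/mol, and the lower barrier is the tert-butyl member's.

The tert-butyl member comes to a barrier of 6.7 kcal/mol at ωB97M-V/def2-TZVP, the 2-furyl member to one of 17.2 kcal/mol: the two lie 10.5 kcal/mol apart, and the tert-butyl member has the lower barrier.

From M06-2X/def2-TZVP to ωB97M-V/def2-TZVP the tert-butyl member's barrier moves by -0.9 kcal/mol and the 2-furyl member's by -1.1 kcal/mol; the 2-furyl member's barrier less the tert-butyl member's makes a gap of +10.7 kcal/mol before the change and of +10.5 kcal/mol after, a move of 0.2 kcal/mol.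

Among 44 counted pairs that 31 reactions of the class form, the sizes of the moves have these medians: 0.9 kcal/mol for a barrier, 0.2 kcal/mol for a gap; for eight of ten gaps the move is 0.4 kcal/mol or less; the order that is called at M06-2X/def2-TZVP, in 39 pairs, stands at ωB97M-V/def2-TZVP in 37, is turned round in none and is too close to call in 2; this pair is one of those counted.

Should a further pair of this class come up, the gap at ωB97M-V/def2-TZVP is estimated as the gap at M06-2X/def2-TZVP, plus or minus 0.4 kcal/mol in eight cases of ten; the barriers themselves move at least twice as far: 0.9 kcal/mol in the median against 0.2 kcal/mol; these numbers are on the change of level alone, not on how true either level is.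

This pair's own move of the gap, 0.2 kcal/mol, lies within the 0.4 kcal/mol that covers eight cases of ten; the order of the two holds, with the tert-butyl member the lower at M06-2X/def2-TZVP as at ωB97M-V/def2-TZVP.

How often such an estimate holds was counted on some computed cases of the class; for further cases it may hold less often.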